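Begin at the hydroxyl group of `c1(cc[c:2]([C:7]([NH:1][c:6]2c(ccc[cH:4]2)C(F)(F)F)=[O:5])cc1)Sc1ccc(cc1)O`, molecule A: its benzene ring leads through a sulfur bridge to another benzene ring, whose C2 carries the carbonyl carbon C7 with O5, and C7 is bonded to N1, which holds H1 and C6 of a further benzene ring with a trifluoromethyl group on a carbon beside C6. Begin likewise at the amino group of `C(O)(=O)c1c[c:13](ccc1)[NH:10][C:14]([C@H:9]1[O:11][C@@H](n2cnc3c(nc[n:15]c32)N)[C@@H]([C@@H]1O)O)=[O:12]`, molecule B: the adenine ring system, which contains the ring nitrogen N15, joins a sugar ring with two hydroxyl groups, and the sugar carbon C9, bonded to the ring oxygen O11, carries the carbonyl carbon C14 with O12; C14 is bonded to N10, which holds H10 and C13 of a benzene ring with a carboxylic acid group at the meta position.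

Each shows a turn about the bond from carbon to nitrogen in an N-aryl amide. Both axes join a carbonyl carbon to a nitrogen that holds one hydrogen. A neural network potential named OrbMol v2 supplied energies and geometries. At the moving part the two then part ways: C7 carries an aromatic carbon and the ring on N1 has a trifluoromethyl group beside C6, whereas C14 carries a sugar carbon and both carbons beside C13 hold hydrogen. These molecules differ in more than the groups next to the axis.

Follow molecule A through its turn. Before the turn C6 of molecule A stands on the side of O5, and after the turn H1 does. Before the turn the torsion O5-C7-N1-H1 of molecule A is about 175°, at the transition state 72°, after the turn about 10°; the torsion angle O5-C7-N1-C6 of molecule A moves from about -5° through -64° in the transition state to about -155°. At the transition state C6 and H1 of molecule A straddle the carbonyl plane and lean toward O5. Before the turn C7-N1 of molecule A is 1.38 Å, at the saddle point 1.45 Å, after the turn 1.38 Å, and C7-O5 of molecule A is 1.21 Å before the turn, 1.20 Å at the saddle and 1.21 Å after the turn. The sum of the three bond angles at N1 of molecule A moves from 360° through about 345° in the transition structure to 359°. N1-C6 of molecule A turns as well on the way, and C7-C2 of molecule A turns as well on the way. The tilt about N1-C6, counted from flat, of molecule A moves from about 15° through about 25° in the transition state to about 35°. Gas-phase electronic energy is meant, counted from the starting minimum. The energy profile gives a 12.7 kcal/mol barrier for molecule A and 9.9 kcal/mol for the reverse step of molecule A. Each barrier comes from one starting conformer only. The second minimum of molecule A sits 2.8 kcal/mol above the first. The potential was trained to match ωB97M-V/def2-TZVPD.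

Now follow molecule B, where the drawing offers H10 two partners beside the axis: O11 in the sugar ring and N15 in the adenine. The side of O12 of molecule B is held by C13 before the turn and by H10 after the turn. At the saddle point C14-N10 of molecule B comes to 1.42 Å; it is 1.35 Å before the turn and 1.36 Å after the turn. The distance H10···N15 of molecule B goes from 2.2 Å before the turn to 2.1 Å at the saddle and to 3.5 Å after the turn, and at the saddle point the contact H10···O11 of molecule B comes to 2.7 Å; it is 2.2 Å before the turn and 3.8 Å after the turn. A turn about C9-C14 of molecule B comes with the motion, and N10-C13 of molecule B turns as well on the way. The summit of this turn amounts to a barrier of 18.0 kcal/mol for molecule B. A single way over the top was found in each molecule, and others may exist. The second minimum of molecule B sits 6.8 kcal/mol above the first. Molecule B has the higher barrier, 5.3 kcal/mol above that of molecule A.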